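A: Let us start with what the forecaster had in hand. It saw the two drawn structures, `c1ccc(C/[CH:9]=[CH:7]/[CH2:2][O:8][CH:4]=[CH2:3])cc1` and `c1ccc(C[C@H:9]([CH2:3][CH:4]=[O:8])[CH:7]=[CH2:2])cc1`, the list of bonds that change, the boat shape that was asked about, and the level and medium. It saw no energy, no length and no bond order.

B: And what can anyone read off the drawing?

A: O8 joins two pieces. On one side stands the vinyl part, C3 and C4. On the other side stands the allyl part, C2, C7 and C9, and C9 carries the benzyl group. C3-C9 forms and O8-C2 breaks. C4-O8 rises to a double bond, which gives the aldehyde. C2-C7 rises to a double bond, which gives the terminal vinyl group. C3-C4 drops to a single bond, and C7-C9 drops to a single bond too. The reacting atoms make a ring of six.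

B: How did the forecaster get from there to a barrier?

A: The forecaster reasoned that the boat arrangement should cost extra relative to a chair. It thought the two three-atom halves would eclipse one another and overlap poorly. The forecaster argued that the benzyl group on C9 would add slightly to the barrier.

B: And the two lengths?

A: The forecaster pictured the ring as two weakly coupled allyl-like fragments. It reasoned that the breaking bond would be stretched only moderately, since the lone pairs on oxygen should steady the charge developing at C2, a premise that is probably mistaken, as the oxygen is leaving C2 and it is the allyl π system that steadies such a charge. The forming bond was expected to be still long, and the forecaster thought the benzyl group would push it somewhat longer.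

B: Where on the path did it put the saddle point?

A: The forecaster reasoned that trading the enol ether for a carbonyl group should release energy. It concluded that the transition state would be central.

B: Then the geometry. What does the optimised saddle point have for the new carbon-carbon bond?

A: It has C3-C9 measuring 2.43 Å at the transition state, on the way to C3-C9 measuring 1.55 Å at the product end of the path. On that distance, the blind forecast of 2.40 Å for C3-C9 at the transition state is 0.03 Å shorter than the calculated value and counts as a hit.

B: And the bond from oxygen to the allyl carbon?

A: That bond begins as O8-C2 measuring 1.42 Å at the reactant end of the path, and the saddle point shows O8-C2 measuring 2.01 Å at the transition state. The forecast of 1.95 Å for O8-C2 is 0.06 Å shorter than the calculated value and counts as a hit.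

B: Lengths alone do not say how far each bond has come. What do you count with?

A: A word on terms: by bond order is meant the Wiberg bond order in the IAO basis, by charge the IAO charge, at B3LYP-D3(BJ)/def2-SVP. Counted so, C3-C9 has made 29% of its change in bond order at the transition state, and O8-C2 has made 62% of its change in bond order. The structure there has C3-C9 with a bond order of 0.29 and O8-C2 with a bond order of 0.36.

B: What of the four bonds that only change their order?

A: Around the ring the calculation finds C4-O8 with a bond order of 1.44, C2-C7 with a bond order of 1.44 and C3-C4 with a bond order of 1.51. The remaining one is C7-C9 with a bond order of 1.49.

B: Does the path pause anywhere?

A: According to the computed path, the path has a single stage, and along the path C3-C9 lags behind O8-C2. The measure of evenness comes out as a synchronicity of 0.65 at the transition state.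

B: How far along is the saddle point as a whole?

A: For the pair, the two forming and breaking bonds have made 45% of their change in bond order on average at the transition state. As to position, the blind forecast that the transition state would be central holds: this is a central transition state.

B: Do the charges move on oxygen?

A: O8 carries a charge of -0.33 e on O8 at the reactant end of the path and a charge of -0.43 e on O8 at the transition state.

B: Now the energies. Which convention?

A: Here energies are given in electronic energy at PBE0-D3(BJ)/def2-TZVP//B3LYP-D3(BJ)/def2-SVP in the gas phase, unless something else is named, and a barrier is counted from the reactant at its lowest located minimum. Across the whole step the calculation gives a reaction energy of -15.3 kcal/mol in electronic energy between the separate, relaxed molecules of the two sides at PBE0-D3(BJ)/def2-TZVP//B3LYP-D3(BJ)/def2-SVP in the gas phase.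

B: And how high is the climb through the boat?

A: The saddle point stands at a barrier in electronic energy above the reactant at its lowest located minimum at PBE0-D3(BJ)/def2-TZVP//B3LYP-D3(BJ)/def2-SVP in the gas phase that comes to 34.1 kcal/mol. Against that figure, the blind forecast of 32.0 kcal/mol for the barrier in electronic energy above the reactant at its lowest located minimum at PBE0-D3(BJ)/def2-TZVP//B3LYP-D3(BJ)/def2-SVP in the gas phase lies 2.1 kcal/mol under the calculated value.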